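What sits on the reacting atoms? The drawing answers that before any energy is known: `COC(=O)C[C:5]#[N+:9][S-:7].C[C:3]#[C:4]C(F)F>>COC(=O)C[c:5]1[n:9][s:7][c:4](C(F)F)[c:3]1C`. In the left-hand molecule, C5 carries a methylene group that leads on to the ester group, and it is joined to N9, which carries S7. In the other molecule, C3 carries a methyl group and C4 a difluoromethyl group, and these two carbons are the ends of a triple bond. The step drawn here, read from left to right, is a 1,3-dipolar cycloaddition of a nitrile sulfide to an alkyne.

What has to happen? C5-C3 forms, S7-C4 forms, and the five atoms C5, N9, S7, C4 and C3 end up in one ring.

What would one anticipate from these structures alone? The forecaster reasoned that a nitrile sulfide was a high-energy species with a weak nitrogen-sulfur linkage. It reasoned that such a partner should react readily. The forecaster argued that the difluoromethyl group would lower the empty orbital of the alkyne. The forecaster judged both alkyne substituents small enough to add only a slight cost. The forecaster concluded that these features should keep the barrier from the weak complex down. And the far end of the step? The forecaster expected an unstable nitrile sulfide and an alkyne to pass strongly downhill into an aromatic ring with two new bonds.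

Now, how high is the climb, and on what footing is it counted? Unless something else is named, an energy here is an electronic energy at ωB97M-V/def2-TZVP on geometries from B3LYP-D3(BJ)/def2-SVP in the gas phase, and a barrier is counted from the complex of the two partners. The saddle point has a barrier in electronic energy above the complex of the two partners at ωB97M-V/def2-TZVP//B3LYP-D3(BJ)/def2-SVP in the gas phase that comes to 18.8 kcal/mol. The blind forecast of 12.0 kcal/mol for the barrier in electronic energy above the complex of the two partners at ωB97M-V/def2-TZVP//B3LYP-D3(BJ)/def2-SVP in the gas phase was 6.8 kcal/mol too low.

How firm is that figure when only the level of theory changes? Keeping the structures of the saddle point and of the minima on both sides as B3LYP-D3(BJ)/def2-SVP gave them, the barrier in electronic energy above the complex of the two partners in the gas phase is 17.1 kcal/mol at B3LYP-D3(BJ)/def2-SVP, 19.9 kcal/mol at M06-2X/def2-TZVP, 16.1 kcal/mol at PBE0-D3(BJ)/def2-SVP, 15.4 kcal/mol at PBE0-D3(BJ)/def2-TZVP and 18.8 kcal/mol at ωB97M-V/def2-TZVP. Take the level that supplied the structures as the reference: in electronic energy in the gas phase, the change from B3LYP-D3(BJ)/def2-SVP to M06-2X/def2-TZVP//B3LYP-D3(BJ)/def2-SVP raises the barrier, counted from the complex of the two partners, by 2.8 kcal/mol. The same reference serves for a shift of the opposite sign: in electronic energy in the gas phase, the change from B3LYP-D3(BJ)/def2-SVP to PBE0-D3(BJ)/def2-TZVP//B3LYP-D3(BJ)/def2-SVP lowers the barrier, counted from the complex of the two partners, by 1.7 kcal/mol.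

Where does the step lead? The step has a -72.5 kcal/mol reaction energy in electronic energy between the minima at the two ends of the path at B3LYP-D3(BJ)/def2-SVP in the gas phase. The same step has a -81.3 kcal/mol reaction energy in electronic energy between the minima at the two ends of the path at ωB97M-V/def2-TZVP//B3LYP-D3(BJ)/def2-SVP in the gas phase. The blind forecast of -72.0 kcal/mol for the reaction energy in electronic energy between the minima at the two ends of the path at ωB97M-V/def2-TZVP//B3LYP-D3(BJ)/def2-SVP in the gas phase was 9.3 kcal/mol too high.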